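Start with the groups as drawn. In `CC(C)=[C:9]=[O:5]`, C9 is the central ketene carbon: it has a double bond to O5 on one side and, on the other, a double bond to a carbon that carries two methyl groups. In `CC[C:8](C)=[C:7]=O`, C8 is the outer ketene carbon and carries one methyl group and one ethyl group directly. C7 is the central carbon of that molecule, double-bonded to C8 and to an oxygen with no label. The whole step with its labels is `CC(C)=[C:9]=[O:5].CC[C:8](C)=[C:7]=O>>CC[C@@:8]1(C)[C:9](=C(C)C)[O:5][C:7]1=O`.

The step drawn here, read from left to right, is a [2+2] cycloaddition of two ketenes to a 4-alkylidene beta-lactone (the diketene type).

Each ketene takes part through a different double bond. Dimethylketene uses C9-O5, its central carbon and its oxygen. Ethylmethylketene uses C8-C7, its outer carbon and its central carbon. C8-C9 forms, joining the outer carbon of one molecule to the central carbon of the other. C7-O5 forms, joining the central carbon of the second molecule to the oxygen of the first. C8-C7 drops to a single bond, and C9-O5 drops to a single bond. Nothing is lost from either molecule: every atom of both ketenes is present in the product.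

New in the product is a four-membered ring of C8, C9, O5 and C7. C8 now bears the methyl group, the ethyl group, C9 and C7, which makes it a stereocentre. C9 bears C8, O5 and an exocyclic double bond to the carbon with the two methyl groups. C7 bears C8, O5 and its unlabelled carbonyl oxygen, and O5 is now the ring oxygen.

In this class two molecules meet at the saddle point; level, geometries and harmonic frequencies: B3LYP-D3(BJ)/def2-SVP; ideal gases, 298.15 K, 1 atm each; barriers count from the separated molecules.

The Gibbs free energy of activation is the electronic barrier plus the changes in zero-point energy and thermal enthalpy, plus the entropy term, which is minus the temperature times the change in entropy.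

In electronic energy 21.3 kcal/mol, in free energy 34.7 kcal/mol: this reaction's correction comes to +13.4 kcal/mol.

Two molecules become one unit at the saddle point, so free motion turns into vibration: the entropy term alone comes to +13.1 kcal/mol.

In the 272 reactions counted for this class the median correction is +14.0 kcal/mol, four in five from +13.1 kcal/mol to +14.9 kcal/mol; here it lies inside that range.

For a further reaction of the class: its electronic barrier plus 14.0 kcal/mol, margin 0.9 kcal/mol: enough in at least four of five counted reactions.

This reaction's own sum, 35.3 kcal/mol, misses the computed 34.7 kcal/mol by 0.6 kcal/mol: inside the margin.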